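The ring in which the bonds change holds six reacting atoms at the saddle point of `Br[c:9]1o[cH:7][cH:1][cH:3]1.Fc1ccc([CH:8]=[O:6])cc1>>Fc1ccc([C@@H:8]2[C@@:9]3(Br)O[C@H:7]([CH:1]=[CH:3]3)[O:6]2)cc1`. Read round that ring, the atoms are C9, C3, C1, C7, O6 and C8, and the saddle point is endo. In the drawn reactants, the diene `Br[c:9]1[cH:3][cH:1][cH:7]o1` carries the bromine on C9, and C9 and C7 both stand next to its ring oxygen. The heterodienophile `[O:6]=[CH:8]c1ccc(F)cc1` brings the double bond C8-O6, and C8 bears the fluorophenyl group.

As drawn, from left to right, this step is a hetero-Diels-Alder reaction of a diene with a heterodienophile.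

Two bonds form, C9-C8 and C7-O6. C8-O6, C9-C3 and C1-C7 each drop to a single bond, and C3-C1 rises to a double bond. The product drawn is `Fc1ccc([C@H:8]2[O:6][C@H:7]3[CH:1]=[CH:3][C@:9]2(Br)O3)cc1`, where C9 still bears the bromine and C7 and C9 are still joined through the ring oxygen of the diene.

How high does this saddle point stand, what does the reaction energy come to, and how far do these numbers differ from one level to another? Does the reaction energy keep one sign across the levels? The discussion covers this one saddle point and the two sides of this one step. The saddle point and the minima on both sides were optimised at B3LYP-D3(BJ)/def2-SVP, and each further level below is a single point on those geometries. No structure is optimised again at any of them.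

The level is B3LYP-D3(BJ)/def2-SVP in the gas phase, the energies are given in electronic energy and a barrier is counted from the separated molecules, unless something else is named.

On that footing the step has a barrier that comes to 23.4 kcal/mol above the separated molecules, in electronic energy at B3LYP-D3(BJ)/def2-SVP in the gas phase. For the two ends of the step the calculation finds a reaction energy that comes to 7.3 kcal/mol between the separate, relaxed molecules of the two sides, in electronic energy at B3LYP-D3(BJ)/def2-SVP in the gas phase.

The first single-point level returns a barrier that comes to 25.3 kcal/mol above the separated molecules, in electronic energy at M06-2X/def2-TZVP//B3LYP-D3(BJ)/def2-SVP in the gas phase. Beside it stands a reaction energy that comes to 4.1 kcal/mol between the separate, relaxed molecules of the two sides, in electronic energy at M06-2X/def2-TZVP//B3LYP-D3(BJ)/def2-SVP in the gas phase. As for the distance between the two levels, set against B3LYP-D3(BJ)/def2-SVP, M06-2X/def2-TZVP//B3LYP-D3(BJ)/def2-SVP raises the barrier, counted from the separated molecules, by 1.9 kcal/mol; both barriers are in electronic energy in the gas phase.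

The next two levels share one functional and differ in basis set. The pair opens with a barrier that comes to 19.5 kcal/mol above the separated molecules, in electronic energy at PBE0-D3(BJ)/def2-SVP//B3LYP-D3(BJ)/def2-SVP in the gas phase, alongside a reaction energy that comes to -0.2 kcal/mol between the separate, relaxed molecules of the two sides, in electronic energy at PBE0-D3(BJ)/def2-SVP//B3LYP-D3(BJ)/def2-SVP in the gas phase. For this member of the pair, set against B3LYP-D3(BJ)/def2-SVP, PBE0-D3(BJ)/def2-SVP//B3LYP-D3(BJ)/def2-SVP lowers the barrier, counted from the separated molecules, by 3.9 kcal/mol; both barriers are in electronic energy in the gas phase.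

The second member of the pair brings a barrier that comes to 22.0 kcal/mol above the separated molecules, in electronic energy at PBE0-D3(BJ)/def2-TZVP//B3LYP-D3(BJ)/def2-SVP in the gas phase, alongside a reaction energy that comes to 2.3 kcal/mol between the separate, relaxed molecules of the two sides, in electronic energy at PBE0-D3(BJ)/def2-TZVP//B3LYP-D3(BJ)/def2-SVP in the gas phase. Here the comparison runs the same way: set against B3LYP-D3(BJ)/def2-SVP, PBE0-D3(BJ)/def2-TZVP//B3LYP-D3(BJ)/def2-SVP lowers the barrier, counted from the separated molecules, by 1.4 kcal/mol; both barriers are in electronic energy in the gas phase.

The closing level of this comparison delivers a barrier that comes to 27.8 kcal/mol above the separated molecules, in electronic energy at ωB97X-D/def2-TZVP//B3LYP-D3(BJ)/def2-SVP in the gas phase, alongside a reaction energy that comes to 6.8 kcal/mol between the separate, relaxed molecules of the two sides, in electronic energy at ωB97X-D/def2-TZVP//B3LYP-D3(BJ)/def2-SVP in the gas phase. For this final case, set against B3LYP-D3(BJ)/def2-SVP, ωB97X-D/def2-TZVP//B3LYP-D3(BJ)/def2-SVP raises the barrier, counted from the separated molecules, by 4.4 kcal/mol; both barriers are in electronic energy in the gas phase.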